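`Cc1cccc([C:4]#[N+:8][S-:7])c1.CS[C:3]#[CH:1]`

Bonds to make: C4-C1 and S7-C3, with no bond breaking outright, in `Cc1cccc([C:4]#[N+:8][S-:7])c1.CS[C:3]#[CH:1]>>CS[c:3]1[s:7][n:8][c:4](-c2cccc(C)c2)[cH:1]1`. The step drawn here, read from left to right, is a 1,3-dipolar cycloaddition of a nitrile sulfide to an alkyne.

Notes to self on the partners. The nitrile sulfide is a chain of three reacting atoms, C4, N8 and S7. C4 is triple-bonded to N8 as drawn, and N8 carries the formal plus charge. S7 is the terminal atom, bonded to N8 alone, and carries the formal minus charge. C4 has no hydrogen; its other substituent is an aryl group, a benzene ring with a methyl group meta to the point where C4 attaches.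

The other partner is a terminal alkyne, with C1 and C3 joined by a triple bond. C1 bears one hydrogen. C3 bears a methylthio group. Watch the two sulfurs: S7 reacts, while the methylthio sulfur carries no label and keeps its two bonds, one to C3 and one to its methyl.

Pairing as drawn: the carbon end of the chain, C4, joins the hydrogen-bearing alkyne carbon C1, and the sulfur end, S7, joins C3, the carbon with the methylthio group. C4-N8 and C1-C3 are drawn triple on the left and as ring bonds on the right.

New in the product is a five-membered isothiazole ring made of S7, N8, C4, C1 and C3, with the aryl group on C4, the hydrogen on C1 and the methylthio group on C3. The formal charges are gone.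

Geometries from B3LYP-D3(BJ)/def2-SVP; on them electronic energies in the gas phase, barriers from the separated molecules. From M06-2X/def2-TZVP to ωB97M-V/def2-TZVP this step's barrier goes from 11.6 kcal/mol to 10.0 kcal/mol: by -1.6 kcal/mol. That move has a median of -1.8 kcal/mol in its class (298 steps computed alike) and runs from -2.5 kcal/mol to -1.2 kcal/mol in eight of ten: this step lies inside that span. In eight of ten or more of these steps the class's median, added to the barrier at M06-2X/def2-TZVP, gave the barrier at ωB97M-V/def2-TZVP to within 0.7 kcal/mol: on a next step of the class computed alike allow for that much. For this step too the sum came within the allowance: 9.8 kcal/mol, 0.2 kcal/mol from its barrier at ωB97M-V/def2-TZVP.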